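In `[H]/N=[C:6](\C)[N+:1](=[C:2](C)C)[CH-:9]C>>[H]/N=[C:6](\C)[CH:9](C)[N:1]=[C:2](C)C`, C9-C6 forms and C6-N1 breaks. Read the two sides as drawn: C6, which carries a methyl group and a doubly bonded nitrogen with its hydrogen, moves from N1 to C9. The reactant has a formal plus charge on N1 and a formal minus charge on C9, and the product has no formal charges. What does this shift cost, and at which level is that cost stated?

A sceptic begins with the geometries. The saddle point and the minima on both sides were optimised at B3LYP-D3(BJ)/def2-SVP, and every other level here is a single point on those geometries. At the saddle point, C6, N1 and C9 form a ring of three atoms, and C2 stands outside it. Three things have to be known. What barrier does each level give for this one saddle point? What reaction energy does each give? How far does each single point lie from the geometry's own level?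

The level is B3LYP-D3(BJ)/def2-SVP in the gas phase and the energies are given in electronic energy, unless something else is named; a barrier is counted from the minimum at the reactant end of the path. The geometry's own level gives a barrier in electronic energy above the minimum at the reactant end of the path at B3LYP-D3(BJ)/def2-SVP in the gas phase that comes to 21.4 kcal/mol. Now take away the dispersion term: on the same geometries the calculation yields a barrier in electronic energy above the minimum at the reactant end of the path at B3LYP/def2-SVP//B3LYP-D3(BJ)/def2-SVP in the gas phase that comes to 20.3 kcal/mol. The last level has another functional and another basis set. There the calculation arrives at a barrier in electronic energy above the minimum at the reactant end of the path at M06-2X/def2-TZVP//B3LYP-D3(BJ)/def2-SVP in the gas phase that comes to 20.9 kcal/mol.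

Does the energy of the whole step depend on the level as well? The geometry's own level returns a reaction energy of -40.3 kcal/mol in electronic energy between the minima at the two ends of the path at B3LYP-D3(BJ)/def2-SVP in the gas phase. On the same geometries, with the dispersion term taken away, the step shows a reaction energy of -41.4 kcal/mol in electronic energy between the minima at the two ends of the path at B3LYP/def2-SVP//B3LYP-D3(BJ)/def2-SVP in the gas phase. The last level brings a reaction energy of -45.1 kcal/mol in electronic energy between the minima at the two ends of the path at M06-2X/def2-TZVP//B3LYP-D3(BJ)/def2-SVP in the gas phase.

How large is each shift in the barrier, then? The dispersion term comes up for inspection at once: at B3LYP-D3(BJ)/def2-SVP, in electronic energy, the D3(BJ) dispersion term raises the barrier, counted from the minimum at the reactant end of the path, by 1.1 kcal/mol. Then comes the last level in the line: going from B3LYP-D3(BJ)/def2-SVP to M06-2X/def2-TZVP//B3LYP-D3(BJ)/def2-SVP, in electronic energy in the gas phase, moves the barrier, counted from the minimum at the reactant end of the path, by 0.5 kcal/mol, which counts as about the same.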